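Notes to self on `CC(C)(C)[C:4]12O[CH:9]1[C:1](C)=[CH:2]2>>CC(C)(C)[c:4]1o[cH:9][c:1](C)[cH:2]1`. Start with what sits where in the reactant `C[C:1]1=[CH:2][C:4]2(C(C)(C)C)O[CH:9]12`. C4 carries the tert-butyl group and is bonded to the oxygen, to C9 and to C2. C9 carries one hydrogen and is bonded to the oxygen, to C4 and to C1. C1 carries the methyl group and is drawn with a double bond to C2. That gives a three-membered ring made of the oxygen with two carbons, and a four-membered carbon ring, and the two rings share one edge. That shared edge is C4-C9, and it breaks. The oxygen keeps both of its carbon neighbours, so what remains in the product `Cc1coc(C(C)(C)C)c1` is a five-membered ring with the oxygen in it, tert-butyl and methyl groups still on their old carbons.

What would one say from the drawings alone? The forecaster reasoned that opening both small rings at once into the product ring should release a lot of energy. It reasoned that the cost would lie in stretching and twisting the shared bond until its two carbon ends line up with the neighbouring double bond. The oxygen lone pairs were expected to help that along. The forecaster thought the tert-butyl group would ease the opening a bit, and it thought the methyl group would be a spectator. From all this the forecaster expected a barrier on the easy side. Since the step should be so strongly downhill, the forecaster expected a transition state that looks like the reactant. It pictured cleavage and flattening of the ring going together, so the descent should be smooth with no intermediate.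

Now the computed path. Conventions, said once: what follows is electronic energy at B3LYP-D3(BJ)/def2-SVP in the gas phase wherever nothing else is named, with each barrier counted from the minimum at the reactant end of the path. Also, the bond orders are of Wiberg's kind, in the IAO basis and the charges are IAO charges. The thing to watch all the way is the shared bond. Around the middle of the stretch, at 54% of the stretch of the path in which the bonds change the electronic energy at B3LYP-D3(BJ)/def2-SVP in the gas phase is 35.0 kcal/mol above the minimum at the reactant end of the path, with C4-C9 at 1.63 Å (bond order 0.71). Next question: where does the top lie? In the calculation the transition state lies at 81% of the stretch of the path in which the bonds change. The energy there amounts to a 40.6 kcal/mol barrier in electronic energy above the minimum at the reactant end of the path at B3LYP-D3(BJ)/def2-SVP in the gas phase. A single point on the same geometry yields a 40.9 kcal/mol barrier in electronic energy above the minimum at the reactant end of the path at ωB97M-V/def2-TZVP//B3LYP-D3(BJ)/def2-SVP in the gas phase. On the height, then, the blind forecast of 17.0 kcal/mol for the barrier in electronic energy above the minimum at the reactant end of the path at B3LYP-D3(BJ)/def2-SVP in the gas phase was 23.6 kcal/mol too low. The blind forecast that the transition state would be early does not hold: judged by how far the bond changes have come, the transition state is late. Beyond the top, look at the shared bond once again, close to the product end of the stretch: at 96% of the stretch of the path in which the bonds change the electronic energy at B3LYP-D3(BJ)/def2-SVP in the gas phase is 38.3 kcal/mol above the minimum at the reactant end of the path, with C4-C9 at 1.87 Å (bond order 0.19). As for the form of the whole path, the blind forecast that the path would run in one stage holds: the path runs in one stage.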